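`N#CC[N:4]=[N+:6]=[N-:7].C[C:5]#[C:9]c1cccc(C(F)(F)F)c1`

Two new bonds have to be made here, N4-C5 and N7-C9, and none is drawn as broken: `N#CC[N:4]=[N+:6]=[N-:7].C[C:5]#[C:9]c1cccc(C(F)(F)F)c1>>C[c:5]1[n:4](CC#N)[n:6][n:7][c:9]1-c1cccc(C(F)(F)F)c1`.

The step drawn here, read from left to right, is a 1,3-dipolar cycloaddition of an azide to an alkyne.

Let us read the labels on the board. N4 carries the cyanomethyl group, N7 is the terminal nitrogen of the azide, and N6 stands between them. On the alkyne, C5 carries the methyl group, and C9 carries the aryl ring with its trifluoromethyl group. So N4 goes to the carbon with the methyl group, and N7 goes to the carbon with the aryl ring. The product has a five-membered ring of three nitrogens and two carbons, with the cyanomethyl group, the methyl group and the aryl ring on three neighbouring ring atoms.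

We have the saddle point and the minima on both sides as optimised at B3LYP-D3(BJ)/def2-SVP in the gas phase. Each further level is a single-point energy on those structures. So we have some open questions. How high is this saddle point above the complex? What does a change of level do to that number, in which direction, and by how much? And what is the reaction energy at each level?

Let us agree on how we count: unless something else is named, barriers are counted from the complex of the two partners and given in electronic energy, in the gas phase, at B3LYP-D3(BJ)/def2-SVP.

We take the shifts ahead of the barriers themselves, one level at a time, and we start with the name closest to the one we optimised with.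

Going from B3LYP-D3(BJ)/def2-SVP to B3LYP/6-31G(d)//B3LYP-D3(BJ)/def2-SVP, in electronic energy in the gas phase, moves the barrier, counted from the complex of the two partners, by 0.4 kcal/mol: the two values count as about the same.

Now we write a new name on the board.

Going from B3LYP-D3(BJ)/def2-SVP to M06-2X/6-311+G(d,p)//B3LYP-D3(BJ)/def2-SVP, in electronic energy in the gas phase, raises the barrier, counted from the complex of the two partners, by 4.3 kcal/mol.

The remaining level keeps the basis set of the optimisation and changes the rest of the name.

Going from B3LYP-D3(BJ)/def2-SVP to ωB97X-D/def2-SVP//B3LYP-D3(BJ)/def2-SVP, in electronic energy in the gas phase, raises the barrier, counted from the complex of the two partners, by 3.4 kcal/mol.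

Now for the barriers themselves, in that order, starting from the level of the optimisation. There the calculation gives a barrier of 22.0 kcal/mol in electronic energy above the complex of the two partners at B3LYP-D3(BJ)/def2-SVP in the gas phase. The name that opened our list comes with a barrier of 21.6 kcal/mol in electronic energy above the complex of the two partners at B3LYP/6-31G(d)//B3LYP-D3(BJ)/def2-SVP in the gas phase. Beneath it we write a barrier of 26.3 kcal/mol in electronic energy above the complex of the two partners at M06-2X/6-311+G(d,p)//B3LYP-D3(BJ)/def2-SVP in the gas phase. The last line of the column is a barrier of 25.4 kcal/mol in electronic energy above the complex of the two partners at ωB97X-D/def2-SVP//B3LYP-D3(BJ)/def2-SVP in the gas phase.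

That leaves the two ends of the path, and we keep the four levels in the order we have been using. We open the new column with a reaction energy of -65.9 kcal/mol in electronic energy between the minima at the two ends of the path at B3LYP-D3(BJ)/def2-SVP in the gas phase. The line below holds a reaction energy of -65.1 kcal/mol in electronic energy between the minima at the two ends of the path at B3LYP/6-31G(d)//B3LYP-D3(BJ)/def2-SVP in the gas phase. Beneath it we write a reaction energy of -66.6 kcal/mol in electronic energy between the minima at the two ends of the path at M06-2X/6-311+G(d,p)//B3LYP-D3(BJ)/def2-SVP in the gas phase. The column closes with a reaction energy of -73.7 kcal/mol in electronic energy between the minima at the two ends of the path at ωB97X-D/def2-SVP//B3LYP-D3(BJ)/def2-SVP in the gas phase.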